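`C=[N:8][C:12](=O)CO.C[C:7]#[CH:13]>>C=[N:8]/[C:7](C)=[CH:13]\[C:12](=O)CO` is the first reaction of this case, and `[H]/[N:5]=[C:6](O)/[CH:4]=[CH:11]/N.C=[CH2:2]>>C=[CH:2][CH:11](N)/[CH:4]=[C:6](/O)[NH2:5]` is the second reaction. Which of the two has the higher barrier, the insertion of propyne into the carbon-nitrogen bond of an acyl imine or the joining of ethene to an amino-substituted unsaturated imine with a hydrogen passing to the imine nitrogen, and does the gap between them hold its width from electronic energy to free energy?

The first reaction starts from an acyl imine. Its nitrogen, N8, carries a methylene end through a double bond and is joined by a single bond to the carbonyl carbon C12. Beyond C12 the chain ends in a hydroxymethyl group, which stays untouched in the drawing. The partner is propyne: C7 bears the methyl group, C13 is the terminal carbon with its one hydrogen, and a triple bond links the two. In this drawing two bonds form, C12-C13 and C7-N8, and one breaks, C12-N8. The triple bond C7-C13 appears as a double bond in the product. N8, C12, C13 and C7 are the reacting atoms, and at the transition state they form a ring of four atoms. The product is an open chain in which the two propyne carbons stand between the nitrogen and the carbonyl group: N8 now sits on C7, next to the methyl group, and C12 sits on C13. The link from the nitrogen to the carbonyl carbon is gone, and what the product has that the acyl imine lacked is a carbon-carbon double bond between those two groups.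

The second reaction starts from an unsaturated imine. N5 bears one hydrogen and is double-bonded to C6, which also carries a hydroxyl group. C6 is joined by a single bond to C4, and C4 by a double bond to C11, which carries an amino group. The partner is ethene, with C2 one of its carbons and H2 one of the hydrogens on C2. Here two bonds form, C11-C2 and N5-H2, and one breaks, C2-H2. Along the chain the double bonds shift: C6-N5 drops to a single bond, C6-C4 rises to a double bond, and C11-C4 drops to a single bond. H2, C2, C11, C4, C6 and N5 are the reacting atoms, and at the transition state they form a ring of six atoms. The ethene double bond remains in the product, where it has become a vinyl group on C11. C11 now bears that vinyl group, its amino group and a hydrogen. C6 now carries, on one carbon of a new double bond, the hydroxyl group and the amino group built on N5.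

Read side by side, the two drawings have a common outline. Each makes one new carbon-carbon bond and one new bond to a nitrogen atom, and each breaks one bond. Each imine also carries a hydroxyl group whose oxygen keeps its bonds. The broken bond joins carbon to nitrogen in the first reaction and carbon to hydrogen in the second, and the ring of reacting atoms holds four atoms in the first and six in the second. The drawings part in much else as well: the carbonyl group and the triple bond belong to the first reaction alone, the amino groups to the second alone.

Set beside each other, one or more of the bonds that form or break in the second reaction end at a hydrogen atom, in the first reaction none does; both start from two molecules and end as one; the two are paired because their electronic barriers lie within 5.0 kcal/mol, their heavy atoms within three, they share no molecule and are not of one class. The hydrogens of the first reaction sit on the methylene end, the hydroxymethyl group, the methyl group and C13. Those of the second reaction sit on N5, the hydroxyl group, the amino group, C4, C11 and the two ethene carbons.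

Each barrier is counted from the separated molecules; all stand at ωB97M-V/def2-TZVP on geometries from B3LYP-D3(BJ)/def2-SVP in the gas phase. A frequency calculation at B3LYP-D3(BJ)/def2-SVP gives the zero-point and thermal terms; the temperature is 298.15 K.

For the first reaction, in kcal/mol: 38.1 in electronic energy, 39.2 with zero-point energy, 38.2 as an enthalpy, 51.3 as a free energy (harmonic, 1 atm), 49.3 as a free energy (low modes after Grimme, 1 M).

The barrier of the second reaction, kind by kind, in kcal/mol: 42.6 (electronic energy), 41.5 (with zero-point energy), 40.6 (enthalpy), 52.4 (free energy, harmonic, 1 atm), 50.7 (free energy, low modes after Grimme, 1 M).

From 1 atm to 1 M both free-energy barriers fall by 1.9 kcal/mol at 298.15 K (RT ln 24.46): in each reaction two molecules become one saddle point. Apart from the standard state, the last step moves the first reaction's barrier by about -0.1 and the second's by about +0.1 kcal/mol: the low modes' treatment after Grimme.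

The second reaction's barrier is the higher in both: by 4.5 kcal/mol in electronic energy and by 1.4 kcal/mol in free energy (low modes after Grimme, 1 M), a gap narrower by 3.1 kcal/mol. Zero-point energy changes the first reaction's barrier less the second's by +2.2, the step to enthalpy by -0.1, the step to free energy by +1.3 and the last step by -0.3 kcal/mol; a plus raises the first reaction's barrier against the second's. Of the four steps zero-point energy moves the gap most; that step leads in 57 of every 100 pairs of this kind (a hydrogen at the changing bonds in one reaction alone; both from two molecules to one) chosen as this one is, computed alike, in which one step leads at all. With zero-point energy the second reaction's barrier changes by -1.1 and the first reaction's by +1.1 kcal/mol: the lower step is the second reaction's.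

The bond C2-H2 sits in the ethene of the second reaction, on the carbon that carries the new bond to C11. As drawn, the first reaction starts with nine bonds to hydrogen, the second with ten. The first reaction has nine modes above 2,500 cm-1 in the two separate molecules and nine at the saddle point; the second has ten and nine; in both the first count equals the number of bonds to hydrogen atoms; the second reaction has one such mode fewer at its saddle point and one bond to hydrogen that breaks, C2-H2; the first reaction has none fewer and none that breaks. Of the two zero-point steps the modes above 2,500 cm-1 give 0.0 in the first reaction and -5.0 kcal/mol in the second, the lower in the second reaction; all other modes together give +1.1 in the first and +3.9 kcal/mol in the second. As in 67 of 100 pairs of this kind, the reaction with a hydrogen among the atoms whose bonds form or break has the lower zero-point step; this share is counted over all pairs of the kind, and asks only which zero-point step is the lower. Stretches of bonds to hydrogen make up the modes above 2,500 cm-1; the second reaction's saddle point has one such stretch fewer than the two separate molecules, that of the bond to hydrogen that breaks, and that stretch's zero-point energy comes off the barrier; all other modes together close again 2.8 kcal/mol of the gap of 5.0 kcal/mol that the modes above 2,500 cm-1 put between the two zero-point steps.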